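`C[C@@H:7](c1ncco1)[OH:8].CC(C)[CH:3]=[O:9]`

C7 carries a methyl group, the hydroxyl oxygen O8, the hydrogen H7 and an oxazole ring. H8 sits on O8. C3 carries an isopropyl group and a hydrogen, and O9 is its carbonyl oxygen. Here is the step: `C[C@@H:7](c1ncco1)[OH:8].CC(C)[CH:3]=[O:9]>>C[C:7](c1ncco1)=[O:8].CC(C)[CH2:3][OH:9]`. The step drawn here, read from left to right, is an uncatalysed transfer of two hydrogens from an alcohol to a carbonyl group.

I read the bonds. The H7-C7 bond breaks and the H7-C3 bond forms. The O8-H8 bond breaks and the H8-O9 bond forms. C7-O8 rises to a double bond. C3-O9 drops to a single bond.

What would that cost? The forecaster reasoned that both hydrogens would move in a single cyclic arrangement. The forecaster reasoned that no metal or acid would polarise the carbonyl. The forecaster thought that the push of the alcohol oxygen alone must drive the hydride-type transfer. The forecaster judged that a stretched, partly charged arrangement would be costly. The forecaster expected the oxazole ring to ease the release of H7 from C7, and it thought the isopropyl group would make C3 a weaker acceptor. The forecaster judged that these effects would roughly cancel. For the balance of the step, the new ketone should be better stabilised than the aldehyde. The forecaster thought the new carbonyl would gain from conjugation with the ring as well. The forecaster expected the exchange to run downhill.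

Now I need an energy. The level is ωB97M-V/def2-TZVP//B3LYP-D3(BJ)/def2-SVP in the gas phase and the energies are given in electronic energy, unless something else is named; a barrier is counted from the separated molecules. The calculation finds a 28.1 kcal/mol barrier in electronic energy above the separated molecules at ωB97M-V/def2-TZVP//B3LYP-D3(BJ)/def2-SVP in the gas phase. The blind forecast of 34.0 kcal/mol for the barrier in electronic energy above the separated molecules at ωB97M-V/def2-TZVP//B3LYP-D3(BJ)/def2-SVP in the gas phase lies 5.9 kcal/mol over the calculated value.

I move through the kinds of energy. Zero-point energy comes first, and I write down a 25.3 kcal/mol barrier in electronic energy with zero-point energy above the separated molecules at ωB97M-V/def2-TZVP//B3LYP-D3(BJ)/def2-SVP in the gas phase. The enthalpy of activation is the difference in enthalpy between the saddle point and the starting molecules. For that quantity I note a 24.6 kcal/mol barrier in enthalpy above the separated molecules at ωB97M-V/def2-TZVP//B3LYP-D3(BJ)/def2-SVP in the gas phase. Free energy then brings a 38.3 kcal/mol barrier in free energy (harmonic, 1 atm) above the separated molecules at ωB97M-V/def2-TZVP//B3LYP-D3(BJ)/def2-SVP in the gas phase. The low modes get their own treatment, and I reach a 39.1 kcal/mol barrier in free energy (low modes after Grimme, 1 atm) above the separated molecules at ωB97M-V/def2-TZVP//B3LYP-D3(BJ)/def2-SVP in the gas phase. The standard state comes next, with a 36.4 kcal/mol barrier in free energy (harmonic, 1 M) above the separated molecules at ωB97M-V/def2-TZVP//B3LYP-D3(BJ)/def2-SVP in the gas phase. I treat the low modes once more and arrive at a 37.2 kcal/mol barrier in free energy (low modes after Grimme, 1 M) above the separated molecules at ωB97M-V/def2-TZVP//B3LYP-D3(BJ)/def2-SVP in the gas phase.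

I turn to the level of theory. Keeping the structures of the saddle point and of the minima on both sides as B3LYP-D3(BJ)/def2-SVP gave them, the barrier in electronic energy above the separated molecules in the gas phase is 18.5 kcal/mol at B3LYP-D3(BJ)/def2-SVP, 25.3 kcal/mol at M06-2X/6-31G(d), 16.8 kcal/mol at PBE0-D3(BJ)/def2-SVP and 28.1 kcal/mol at ωB97M-V/def2-TZVP. I take the methods one at a time. In electronic energy in the gas phase, the change from B3LYP-D3(BJ)/def2-SVP to M06-2X/6-31G(d)//B3LYP-D3(BJ)/def2-SVP raises the barrier, counted from the separated molecules, by 6.8 kcal/mol. Next I see that in electronic energy in the gas phase, the change from B3LYP-D3(BJ)/def2-SVP to PBE0-D3(BJ)/def2-SVP//B3LYP-D3(BJ)/def2-SVP lowers the barrier, counted from the separated molecules, by 1.7 kcal/mol.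

I try the continuum models last. Going from the gas phase to a conductor-like polarizable continuum model of acetonitrile at B3LYP-D3(BJ)/def2-SVP, in electronic energy, moves the barrier, counted from the separated molecules, by 1.0 kcal/mol, which counts as about the same. With the other model of that solvent, going from the gas phase to the SMD (solvation model based on density) continuum model of acetonitrile at B3LYP-D3(BJ)/def2-SVP, in electronic energy, moves the barrier, counted from the separated molecules, by 0.5 kcal/mol, which counts as about the same. On to the second solvent: going from the gas phase to a conductor-like polarizable continuum model of toluene at B3LYP-D3(BJ)/def2-SVP, in electronic energy, moves the barrier, counted from the separated molecules, by 0.6 kcal/mol, which counts as about the same. Its other model completes the set: going from the gas phase to the SMD (solvation model based on density) continuum model of toluene at B3LYP-D3(BJ)/def2-SVP, in electronic energy, moves the barrier, counted from the separated molecules, by 0.8 kcal/mol, which counts as about the same.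

Where does the step lead? The calculation reports a reaction energy in electronic energy between the minima at the two ends of the path at ωB97M-V/def2-TZVP//B3LYP-D3(BJ)/def2-SVP in the gas phase that comes to -0.9 kcal/mol. I also note a reaction energy in electronic energy between the minima at the two ends of the path at B3LYP-D3(BJ)/def2-SVP in the gas phase that comes to -2.5 kcal/mol. I finish with a reaction energy in electronic energy between the separate, relaxed molecules of the two sides at ωB97M-V/def2-TZVP//B3LYP-D3(BJ)/def2-SVP in the gas phase that comes to -0.5 kcal/mol. The blind forecast of -6.0 kcal/mol for the reaction energy in electronic energy between the separate, relaxed molecules of the two sides at ωB97M-V/def2-TZVP//B3LYP-D3(BJ)/def2-SVP in the gas phase lies 5.5 kcal/mol under the calculated value.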